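`N#C[C:9]#[N+:6][O-:5].COC(=O)[C:7](CO)=[CH2:8]`

Two bonds have to be made, C9-C8 and O5-C7, in this step: `N#C[C:9]#[N+:6][O-:5].COC(=O)[C:7](CO)=[CH2:8]>>COC(=O)[C@@:7]1(CO)[O:5][N:6]=[C:9](C#N)[CH2:8]1`. The step drawn here, read from left to right, is a 1,3-dipolar cycloaddition of a nitrile oxide to an alkene. The nitrile oxide on the left, `N#C[C:9]#[N+:6][O-:5]`, has a cyano group on C9, a triple bond from C9 to N6, and a single bond from N6 to O5, with a formal positive charge on N6 and a formal negative charge on O5. The alkene, `[CH2:8]=[C:7](CO)C(=O)OC`, is a methyl acrylate with a hydroxymethyl group on its inner carbon. Its double bond runs from C8, a bare methylene end, to C7, which bears the methyl ester group and the hydroxymethyl group. The product, `COC(=O)[C@:7]1(CO)[CH2:8][C:9](C#N)=[N:6][O:5]1`, is a dihydroisoxazole with a five-membered ring of O5, N6, C9, C8 and C7. C9-C8 joins the nitrile oxide carbon to the methylene end, and O5-C7 joins the oxygen to the substituted end of the alkene. No bond is broken outright: C9-N6, a triple bond on the left, is a double bond in the ring, and C8-C7 drops to a single bond. The product carries neither formal charge. C7 now holds four different groups, O5, C8, the ester group and the hydroxymethyl group, and the product is drawn with one defined configuration at that carbon. Each reaction energy is taken between the separate, relaxed molecules of the two sides; one set of geometries, optimised at B3LYP-D3(BJ)/def2-SVP, serves both levels; all energies are electronic energies in the gas phase. From M06-2X/def2-TZVP to ωB97M-V/def2-TZVP this step's reaction energy goes from -47.9 kcal/mol to -52.3 kcal/mol; the shift is -4.4 kcal/mol. Within the class, over 1,539 counted steps, shifts run from -5.1 kcal/mol to -3.3 kcal/mol in eight cases of ten, with a median of -4.3 kcal/mol; among those counted, this step lies inside that span. On a further step of the class, take 4.3 kcal/mol off the value at M06-2X/def2-TZVP, and the result estimates that step's reaction energy at ωB97M-V/def2-TZVP, usually to within 1.0 kcal/mol (how far that span reaches from its median); such a margin covers the move from one level to the other and says nothing of the error left at the second. This step by the rule: -47.9 kcal/mol less 4.3 kcal/mol comes to -52.2 kcal/mol, where ωB97M-V/def2-TZVP gives -52.3 kcal/mol, a gap of 0.1 kcal/mol, inside the margin.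

How often such an estimate holds was counted on some computed cases of the class; for further cases it may hold less often.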